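The same atoms and the same bonds stand on both sides of the step you asked about, and one drawing serves for start and end: `COc1ccc(-c2n[n:3][c:1]([NH:7][C:4](c3ccc([N+](=O)[O-])[o:5]3)=[O:2])o2)cc1`. No bond forms or breaks: this is a turn about the carbon-nitrogen bond of an N-aryl amide. The bond to watch is C4-N7, the link between the carbonyl carbon and the amide nitrogen. C4 carries O2 and a furan ring, attached at the ring carbon beside O5; the far end of that ring bears a nitro group. N7 carries H7 and C1, and C1 belongs to an oxadiazole ring, with N3 as its neighbour in the ring; the opposite side of that ring holds a phenyl ring with a methoxy group at its para position. Each end of the axis therefore carries one ring directly, the furan on C4 and the oxadiazole on N7. A neural network potential named OrbMol v2 yielded both geometries and energies.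

Look at the drawing and ask what it leaves open. Which atoms on N7 change sides relative to O2? Does the nitrogen stay flat on the way over? Does the axis stretch, and does the carbonyl bond respond? What happens to the contact between H7 and the furan oxygen? Does the oxadiazole ring sit still while the amide turns? What does the passage cost?

Begin with the sides. C1 and H7 trade places: C1 is on the side of O2 at the start, H7 at the end. The dihedral angle O2-C4-N7-H7 runs from about 175° through 66° at the saddle to about 10°. At the start the torsion angle O2-C4-N7-C1 is about 0°, at the transition state -63°, at the end about -170°. At the saddle point C1 and H7 straddle the carbonyl plane and lean toward O2. Now take the nitrogen and the axis. The total of the bond angles around N7 is 360° at the start, about 340° at the transition state and 360° at the end. At the saddle point C4-N7 comes to 1.44 Å; it is 1.37 Å at the start and 1.38 Å at the end. At the start C4-O2 is 1.21 Å, at the saddle point 1.20 Å, at the end 1.21 Å. Turn next to the furan end of the molecule. At the transition state the contact H7···O5 is 3.4 Å; it is 2.3 Å at the start and 3.8 Å at the end. Then read the oxadiazole end. The group joined through C1-N7 turns as well: the departure from flat about C1-N7 moves from about 10° at the start to about 40° at the saddle and to about 40° at the end. OrbMol v2 was built to copy ωB97M-V/def2-TZVPD. With the shape read at all three points, the energies remain. The scale is gas-phase electronic energy, from the starting form. The path crosses a saddle point 14.5 kcal/mol above the start. The path was followed from one initial conformer. The step ends 3.0 kcal/mol above its start. The end form faces a barrier of 11.5 kcal/mol for the way back. Only one of the two paths over the top was computed.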